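The forecaster saw the structures, the list of bonds that change, the level and the medium, and it saw no number from the calculation. Nothing in such a drawing gives an energy, a length at the saddle point or a bond order. The reaction as drawn is `NC[CH:7]=[CH2:3].C[O:6][CH:4](C)C>>C[C:4]1(C)[CH2:3][CH:7]1CN.C[OH:6]`. Partner A is `C[O:6][CH:4](C)C`, which bears C4, O6 and H4, and partner B is `[CH2:3]=[CH:7]CN`, which bears C3 and C7. At the ether carbon, C4-H4 and C4-O6 break, and O6-H4 forms. On the other side of the reaction, C4-C7 and C4-C3 form, and C7-C3 drops to a single bond. One product is methanol. The other product holds a three-membered carbon ring with two methyl groups on one corner and an aminomethyl group on another.

The forecaster reasoned that the step would join an elimination of methanol from C4 to a carbene-like addition across the alkene. It argued that the elimination would be the expensive half, since H4 would have to reach an oxygen still bound to C4. The forecaster judged that a carbon still bound to oxygen could not yet offer an empty orbital to the alkene, so the two new carbon-carbon bonds should be barely started. It concluded that the barrier should fall in the range of eliminations of small neutral molecules from saturated carbon, with the ring closure expected to offer only slight relief. The forecaster expected C4-O6 to be far advanced toward breaking and O6-H4 to be mostly made but still stretched. The forecaster concluded that the transition state should be late, since the elimination would be largely complete while the ring would be just beginning.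

As a convention for the energies that come next, barriers are counted from the separated molecules; unless something else is named they are given in electronic energy, in the gas phase, at ωB97M-V/def2-TZVP//B3LYP-D3(BJ)/def2-SVP. How high is the saddle point? On the geometries optimised at B3LYP-D3(BJ)/def2-SVP, the saddle point's and those of the minima on both sides, the barrier in electronic energy above the separated molecules in the gas phase comes to 73.6 kcal/mol at B3LYP-D3(BJ)/def2-SVP, 86.0 kcal/mol at M06-2X/def2-TZVP and 83.3 kcal/mol at ωB97M-V/def2-TZVP. The blind forecast of 72.0 kcal/mol for the barrier in electronic energy above the separated molecules at ωB97M-V/def2-TZVP//B3LYP-D3(BJ)/def2-SVP in the gas phase lies 11.3 kcal/mol under the calculated value. For the overall step, the calculation has a reaction energy in electronic energy between the separate, relaxed molecules of the two sides at ωB97M-V/def2-TZVP//B3LYP-D3(BJ)/def2-SVP in the gas phase that comes to -2.4 kcal/mol. The cost of reaching the saddle point can be divided between the partners. The electronic distortion energy of partner B at B3LYP-D3(BJ)/def2-SVP in the gas phase, 2.1 kcal/mol, is smaller than that of partner A, 85.6 kcal/mol, and the distorted pair meets with an electronic interaction energy of -14.1 kcal/mol between the two distorted partners at the transition state at B3LYP-D3(BJ)/def2-SVP in the gas phase.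

The geometry comes next, beginning with the bond from C4 to the oxygen. The reactant has a C4-O6 distance of 1.42 Å at the reactant end of the path, and the optimised saddle point has a C4-O6 distance of 2.42 Å at the transition state. The forecast of 2.05 Å for C4-O6 is 0.37 Å shorter than the calculated value. The new bond to hydrogen spans an O6-H4 distance of 1.53 Å, on the way to an O6-H4 distance of 0.98 Å at the product end of the path. The blind forecast of 1.25 Å for O6-H4 at the transition state is 0.28 Å shorter than the calculated value. Around C4 the saddle point also has a C4-C7 distance of 2.25 Å, a C4-C3 distance of 2.51 Å and a C4-H4 distance of 1.13 Å.

Lengths alone leave open how far each bond has come, and a common measure is needed for that. Here the bond orders are of Wiberg's kind, in the IAO basis and the charges are IAO charges, at B3LYP-D3(BJ)/def2-SVP. O6 carries -0.39 e on O6 at the reactant end of the path and -0.65 e on O6 at the transition state. Across the pair, partner A has taken up 0.14 e of charge at the transition state, and partner B has given up 0.14 e of charge at the transition state. Along the path the bonds change in one stage. For the bond to oxygen, C4-O6 has made 69% of its change in bond order at the transition state, and for the bond to hydrogen on that same oxygen, O6-H4 has made 17% of its change in bond order. The remaining bonds at C4 are these: C4-C7 has made 25% of its change in bond order, C4-C3 has made 17% of its change in bond order and C4-H4 has made 18% of its change in bond order. The several forming and breaking bonds have made 29% of their change in bond order on average. On the position of the saddle point along the path, the blind forecast that the transition state would be late does not hold: the transition state is early.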